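The bonds to be made and broken in this step carry the atom labels of the reaction `CO[Si](OC)(OC)[C@:1]1(C)[CH:3]=[CH:9][CH2:5]1>>CO[Si](OC)(OC)/[C:1](C)=[CH:3]\[CH:9]=[CH2:5]`. As drawn, from left to right, this step is an electrocyclic ring opening of a cyclobutene. The reactant holds a ring of four carbon atoms, joined in the order C1, C3, C9, C5 and back to C1. C1 is the one stereocentre of the molecule: beyond its two ring bonds, it bears a methyl group and a trimethoxysilyl group, whose silicon atom carries three methoxy groups. C3 and C9 each bear one hydrogen atom and share the double bond of the ring. C5 is a methylene carbon bonded to C1 and C9. The single bond C1-C5 breaks, and it is the one bond of the reactant that is absent from the product. No pair of atoms that is unbonded in the reactant becomes bonded in the product, and the other changes are changes of bond order along the chain of the four labelled carbon atoms. C1-C3 rises to a double bond. C3-C9 drops to a single bond. C9-C5 rises to a double bond. The product is an open-chain diene with C5 as its terminal methylene carbon and C3 and C9 each still bearing one hydrogen atom. C1 is now an alkene carbon with the methyl and trimethoxysilyl groups. As drawn, the trimethoxysilyl group and C9 stand on the same side of the double bond C1-C3, and the methyl group stands on the opposite side. Both barriers count from the reactant at its lowest located minimum, at B3LYP-D3(BJ)/def2-SVP in the gas phase, with geometries and harmonic frequencies of that level; in this class one molecule passes through the saddle point. The energy that vibrations keep at absolute zero, the zero-point energy, differs between starting point and saddle point: that difference is added. In electronic energy 27.5 kcal/mol, with zero-point energy 26.0 kcal/mol: this reaction's correction comes to -1.5 kcal/mol. Over 208 counted reactions of the class: a median of -1.8 kcal/mol, -2.1 kcal/mol to -1.6 kcal/mol for four in five. A margin of 0.3 kcal/mol around the electronic barrier less 1.8 kcal/mol took in at least four in five of these reactions: keep it for a further reaction. Here: 25.7 kcal/mol with the median correction, 26.0 kcal/mol by the calculation: 0.3 kcal/mol apart, inside the margin.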